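`O=[C:5]([N:7]=[N+:3]=[N-:1])[C:9]1(c2ccccn2)CCC1>>[N:1]#[N:3].O=[C:5]=[N:7][C:9]1(c2ccccn2)CCC1`

`O=[C:5]([N:7]=[N+:3]=[N-:1])[C:9]1(c2ncco2)CCC1>>[N:1]#[N:3].O=[C:5]=[N:7][C:9]1(c2ncco2)CCC1`

One class holds both reactions shown: taken from left to right as drawn, either one is a Curtius rearrangement.

The single change between the two reactions is the group on C9: a 2-pyridyl group in the 2-pyridyl member, an oxazol-2-yl group in the oxazol-2-yl member. The first is a six-membered ring with one nitrogen; the second is a five-membered ring with one nitrogen and one oxygen, which flank the ring carbon bonded to C9. The left-hand side of each reaction is one molecule, an acyl azide. Its carbonyl carbon C5 is bonded to C9, a carbon of a cyclobutane ring, and to N7, and the azide chain runs from N7 through N3 to N1. The right-hand side of each reaction is two molecules: dinitrogen, built from N1 and N3, and an isocyanate, in which N7 stands between C9 and C5. For both members the changes are the same. C9-N7 is a new bond. C9-C5 is lost, and N7-N3 is lost. C5-N7 rises to a double bond, and N3-N1 rises to a triple bond. The varied group therefore sits directly on an atom whose bonds change, on both sides of the reaction: on the left-hand side C9 joins it to C5, on the right-hand side to N7. None of its own atoms is among the labelled atoms.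

Only the medium changes; the reaction energies stay electronic and at B3LYP-D3(BJ)/def2-SVP; structures are not part of the comparison: reactants and products are the gas-phase ones in both media; lower means more negative or less positive, and a lower member is named only where the two differ by more than 1.0 kcal/mol; a reaction energy is, for both members, the difference between the separate, relaxed molecules of the two sides, left-hand side subtracted from right-hand side.

The 2-pyridyl member has a reaction energy of -46.3 kcal/mol in the gas phase, the oxazol-2-yl member one of -44.5 kcal/mol; the two differ by 1.8 kcal/mol, with the 2-pyridyl member the lower.

For the reaction energy in a conductor-like polarizable continuum model of toluene the calculation returns -45.6 kcal/mol for the 2-pyridyl member and -43.9 kcal/mol for the oxazol-2-yl member, so that the 2-pyridyl member lies 1.7 kcal/mol lower.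

Subtracting the 2-pyridyl member's reaction energy from the oxazol-2-yl member's gives the energy of a formal exchange: the oxazol-2-yl member's reaction forwards, the 2-pyridyl member's backwards.

Between the gas phase and the conductor-like model of toluene the shifts in reaction energy are +0.7 kcal/mol for the 2-pyridyl member, +0.6 kcal/mol for the oxazol-2-yl member: the difference goes from +1.8 kcal/mol to +1.7 kcal/mol, a change of 0.1 kcal/mol.

From 203 reactions of this class 297 pairs were formed and counted: the median shift of a reaction energy is 0.3 kcal/mol in size, the median change of a difference 0.2 kcal/mol; eight in ten differences change by 0.5 kcal/mol or less; of 148 pairs with a lower member in the gas phase, that member is still the lower in the conductor-like model of toluene in 139, the other one in none, and the call is too close in 9; this pair was itself counted.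

Looking ahead to the next pair of this class, carry the difference in the gas phase over unchanged; eight times out of ten the difference in the conductor-like model of toluene lies within 0.5 kcal/mol of that; in 139 of the 148 ranked pairs the lower member stays the same; one reaction energy alone shifts by 0.3 kcal/mol in the median, more than the 0.2 kcal/mol of a difference but short of double; what is measured is the change of medium, not the error of the continuum model.

This pair's own difference changes by 0.1 kcal/mol between the two settings, within the rule's 0.5 kcal/mol; in the gas phase as in the conductor-like model of toluene, the lower reaction energy belongs to the 2-pyridyl member.

How often such an estimate holds was counted on some computed cases of the class; for further cases it may hold less often.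

On the same geometries the more reliable ωB97M-V/def2-TZVP gives gas-phase reaction energies of -55.5 kcal/mol for the 2-pyridyl member and -54.0 kcal/mol for the oxazol-2-yl member.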